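`CC(=O)/[CH:4]=[N+:1](\C)[CH2-:6].N#CC[CH:3]=[CH2:8]`

Look at the groups on the reacting atoms. The ylide `[CH2-:6]/[N+:1](C)=[CH:4]/[C:5](C)=O` is common to all four members. In it C4 bears an acetyl group and one hydrogen, N1 bears a methyl group and a formal positive charge, and C6 is a methylene end with a formal negative charge. The alkene partner has a methylene end at C8 and one group at C3, and that group is what changes from member to member. With the cyanomethyl member as the drawn case, the whole change is `CC(=O)/[CH:4]=[N+:1](\C)[CH2-:6].N#CC[CH:3]=[CH2:8]>>CC(=O)[C@H:4]1[N:1](C)[CH2:6][CH2:8][C@@H:3]1CC#N`.

Which bonds change? C4-C3 forms and C6-C8 forms, and C3-C8 and N1-C4 each drop to a single bond. Each product, such as `CC(=O)[C@@H:4]1[C@@H:3](CC#N)[CH2:8][CH2:6][N:1]1C`, is drawn as a five-membered ring holding one nitrogen. Going round that ring from N1, one meets C4, C3, C8 and C6, and C6 closes back onto N1. The acetyl group stays on C4 and the varied group stays on C3, which puts the two on neighbouring ring atoms.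

What differs, and where does it sit? The four alkenes are `[CH2:8]=[CH:3]CC#N` for cyanomethyl, `[CH2:8]=[CH:3]C(F)(F)F` for trifluoromethyl, `[CH2:8]=[CH:3][Se]C` for methylseleno and `[CH2:8]=[CH:3]C` for methyl. The change therefore sits directly on a reacting carbon. Three members attach a carbon to C3, and the methylseleno member attaches selenium, which carries a methyl group of its own. Among the three with carbon on C3, the methyl member has three hydrogens on that carbon and the trifluoromethyl member has three fluorines there. The cyanomethyl member has two hydrogens and a cyano group there, which places the cyano group one carbon away from C3.

How would these groups rank from the structures alone? The forecaster reasoned that the ylide would act as a carbanion-like dipole with a high occupied orbital. It reasoned that the main interaction would be donation from that orbital into the empty orbital of the alkene. The forecaster expected that any group lowering that empty orbital would speed the reaction. The trifluoromethyl group was thought to do this most strongly through its inductive pull on C3, so the forecaster judged that it would have the lowest barrier. The forecaster expected that the methylseleno group would come second. Its selenium was thought to be soft and polarizable, and the forecaster reasoned that its low antibonding orbitals would pull the empty orbital down. The cyanomethyl group should come third, since its pull would have to pass through one saturated carbon. The methyl group was thought to be a mild donor that would raise the empty orbital, so the forecaster expected that it would have the highest barrier.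

How high are the four climbs? Unless the sentence names something else, read every energy as electronic energy at ωB97M-V/def2-TZVP on geometries from B3LYP-D3(BJ)/def2-SVP in the gas phase and every barrier as measured from the separated molecules. The blind forecast that the barriers would rise in the order the trifluoromethyl member, the methylseleno member, the cyanomethyl member and the methyl member does not hold: in rising order of the barrier in electronic energy above the separated molecules at ωB97M-V/def2-TZVP//B3LYP-D3(BJ)/def2-SVP in the gas phase: the trifluoromethyl member, -0.5 kcal/mol; the cyanomethyl member, 1.2 kcal/mol; the methylseleno member, 4.2 kcal/mol, and the methyl member, 4.6 kcal/mol, about the same. The four barriers cover a range of 5.1 kcal/mol between the lowest and the highest value of the barrier in electronic energy above the separated molecules at ωB97M-V/def2-TZVP//B3LYP-D3(BJ)/def2-SVP in the gas phase in the series.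

Where on the path do the four saddle points stand? The bond orders are of Wiberg's kind, in the IAO basis and the charges are IAO charges, at B3LYP-D3(BJ)/def2-SVP. The transition state is early in all four members.

What do the two new contacts look like there? C4-C3 joins the carbon with the acetyl group to the carbon with the varied group. In rising order of the length of C4-C3 at the transition state: the cyanomethyl member, 2.52 Å, and the methyl member, 2.53 Å, about the same; the trifluoromethyl member, 2.62 Å, and the methylseleno member, 2.64 Å, about the same. Does that distance go along with the barrier? Among the four members, in two of the three pairs that differ in both, the lower barrier in electronic energy above the separated molecules at ωB97M-V/def2-TZVP//B3LYP-D3(BJ)/def2-SVP in the gas phase goes with the longer C4-C3 distance at the transition state, in the other one with the shorter: the two do not go one way together; in two further pairs the barrier differs though that distance does not.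

C6-C8 joins the two methylene ends. In rising order of the length of C6-C8 at the transition state: the methylseleno member, 2.18 Å; the cyanomethyl member, 2.23 Å, and the methyl member, 2.23 Å, about the same; the trifluoromethyl member, 2.27 Å. Inside one member the two distances can be set side by side. For the methylseleno member, C4-C3 at the transition state of the methylseleno member, 2.64 Å, is longer than C6-C8, 2.18 Å. For the trifluoromethyl member, C4-C3 at the transition state of the trifluoromethyl member, 2.62 Å, is longer than C6-C8, 2.27 Å.

What about the charge on the carbon that holds the varied group? In rising order of the charge on C3 at the transition state: the methylseleno member, -0.30 e; the trifluoromethyl member, -0.24 e; the cyanomethyl member, -0.16 e; the methyl member, -0.13 e. Does the charge on C3 go along with the barrier? Among the four members, in three of the five pairs that differ in both, the lower barrier in electronic energy above the separated molecules at ωB97M-V/def2-TZVP//B3LYP-D3(BJ)/def2-SVP in the gas phase goes with the more negative charge on C3 at the transition state, in the other two with the less negative: the two do not go one way together. C8 is the other carbon of the alkene, and it carries a charge of -0.28 e on C8 at the transition state of the trifluoromethyl member, next to a charge of -0.31 e on C8 at the transition state of the cyanomethyl member.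

Now the reaction energies. In rising order of the reaction energy in electronic energy between the separate, relaxed molecules of the two sides at ωB97M-V/def2-TZVP//B3LYP-D3(BJ)/def2-SVP in the gas phase: the trifluoromethyl member, -63.2 kcal/mol, and the cyanomethyl member, -63.1 kcal/mol, about the same; the methyl member, -61.2 kcal/mol; the methylseleno member, -59.9 kcal/mol. Does the reaction energy go along with the barrier here? Among the four members, in every pair that differs in both, the lower barrier in electronic energy above the separated molecules at ωB97M-V/def2-TZVP//B3LYP-D3(BJ)/def2-SVP in the gas phase goes with the lower reaction energy between the separate, relaxed molecules of the two sides; in one further pair the barrier differs though the reaction energy does not.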